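`[CH:3]#[N+:2][CH2-:5].CC(=O)N(C)C[C:4]#[CH:1]`

C3-C4 and C5-C1 are the two bonds to be made in `[CH:3]#[N+:2][CH2-:5].CC(=O)N(C)C[C:4]#[CH:1]>>CC(=O)N(C)C[C:4]1=[CH:1][CH2:5][N:2]=[CH:3]1`. The step drawn here, read from left to right, is a 1,3-dipolar cycloaddition of a nitrile ylide to an alkyne.

On the left stands the ylide, `[CH:3]#[N+:2][CH2-:5]`: C3 carries one hydrogen and a triple bond to N2, N2 holds the formal positive charge, and its other neighbour, C5, is a methylene end with the formal negative charge. Beside it stands the alkyne, `CC(=O)N(C)C[C:4]#[CH:1]`. C1 is its terminal carbon, with one hydrogen. C4 is its inner carbon and bears a methylene group attached to an amide nitrogen; that nitrogen also carries a methyl group and an acetyl group. On the right stands `CC(=O)N(C)C[C:4]1=[CH:1][CH2:5][N:2]=[CH:3]1`, a five-membered ring of four carbons and one nitrogen, in the order C4, C1, C5, N2, C3. No bond breaks as drawn. The C4-C1 triple bond of the alkyne is a double bond in the product, and the triple bond from carbon to nitrogen in the ylide is a double bond there too. The formal charges are gone from the product.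

Both levels are run on one set of geometries, from B3LYP-D3(BJ)/def2-SVP; a reaction energy is the difference between the separate, relaxed molecules of the two sides; all energies are electronic energies in the gas phase. For this step the calculation gives a reaction energy of -94.6 kcal/mol at B3LYP-D3(BJ)/def2-SVP and of -97.1 kcal/mol at ωB97M-V/def2-TZVP; that is a shift of -2.5 kcal/mol. Among the 296 steps counted for this class, the same change of level shifts the reaction energy by -2.9 kcal/mol in the median, by -4.5 kcal/mol to -2.2 kcal/mol in eight of ten; this step is among those counted and lies inside that span. On a further step of the class, the class's rule gives that step's reaction energy at ωB97M-V/def2-TZVP as the one at B3LYP-D3(BJ)/def2-SVP less 2.9 kcal/mol, allowing 1.6 kcal/mol, as far as that span reaches from the median; that margin is on the change of level alone. Worked on this step, -94.6 kcal/mol less 2.9 kcal/mol makes -97.5 kcal/mol, against -97.1 kcal/mol at ωB97M-V/def2-TZVP, 0.4 kcal/mol away, inside the margin.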